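The bonds at stake in `CC[n:6]1[n:3][c:2](C2CCCC2)[o:5][c:7]1=O>>CC[N-:6][N+:3]#[C:2]C1CCCC1.O=[C:7]=[O:5]` are C2-O5 and N6-C7: both break, and none forms as drawn. As drawn, from left to right, this step is a loss of carbon dioxide from a 1,3,4-oxadiazol-2(3H)-one to a nitrile imine.

The reactant `CC[n:6]1[n:3][c:2](C2CCCC2)[o:5][c:7]1=O` is a five-membered ring. Its ring atoms run N6, N3, C2, O5 and C7, and back to N6. C2 carries the cyclopentyl group, N6 carries the ethyl group, and C7 carries the oxygen outside the ring. Cutting C2-O5 and N6-C7 opens the ring at two places, so it falls into two pieces. C7 departs with O5 and its oxygen outside the ring, and C7-O5 rises to a double bond. N6, N3 and C2 remain as an open chain, `CC[N-:6][N+:3]#[C:2]C1CCCC1`, drawn with a negative charge on N6, a positive charge on N3 and a triple bond between N3 and C2.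

How high is the saddle point between these two ends? From which point is that height counted? How far does the number move when the same geometries go to other levels, and when a continuum medium surrounds the molecule?

Throughout, energies are given in electronic energy at ωB97M-V/def2-TZVP//B3LYP-D3(BJ)/def2-SVP in the gas phase, unless something else is named, and a barrier is counted from the reactant at its lowest located minimum. The calculation places the saddle point at a barrier of 56.9 kcal/mol in electronic energy above the reactant at its lowest located minimum at ωB97M-V/def2-TZVP//B3LYP-D3(BJ)/def2-SVP in the gas phase.

This step starts from one molecule, so there are no separated partners to count from. The path does have a minimum at its reactant end, and that minimum is a starting point of its own. The second count comes to a barrier of 56.9 kcal/mol in electronic energy above the minimum at the reactant end of the path at ωB97M-V/def2-TZVP//B3LYP-D3(BJ)/def2-SVP in the gas phase.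

Next come other levels on unchanged structures. On the geometries optimised at B3LYP-D3(BJ)/def2-SVP, the saddle point's and those of the minima on both sides, the barrier in electronic energy above the reactant at its lowest located minimum in the gas phase comes to 51.6 kcal/mol at B3LYP-D3(BJ)/def2-SVP, 52.6 kcal/mol at B3LYP-D3(BJ)/6-31G(d), 54.4 kcal/mol at M06-2X/6-311+G(d,p), 55.1 kcal/mol at M06-2X/def2-TZVP and 56.9 kcal/mol at ωB97M-V/def2-TZVP. Set against the level of the geometries, going from B3LYP-D3(BJ)/def2-SVP to M06-2X/6-311+G(d,p)//B3LYP-D3(BJ)/def2-SVP, in electronic energy in the gas phase, raises the barrier, counted from the reactant at its lowest located minimum, by 2.8 kcal/mol, and going from B3LYP-D3(BJ)/def2-SVP to M06-2X/def2-TZVP//B3LYP-D3(BJ)/def2-SVP, in electronic energy in the gas phase, raises the barrier, counted from the reactant at its lowest located minimum, by 3.5 kcal/mol.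

Two solvents remain, each in two continuum models. Going from the gas phase to a conductor-like polarizable continuum model of acetonitrile at B3LYP-D3(BJ)/def2-SVP, in electronic energy, lowers the barrier, counted from the reactant at its lowest located minimum, by 5.0 kcal/mol, and going from the gas phase to the SMD (solvation model based on density) continuum model of acetonitrile at B3LYP-D3(BJ)/def2-SVP, in electronic energy, lowers the barrier, counted from the reactant at its lowest located minimum, by 4.1 kcal/mol. For the other solvent, going from the gas phase to a conductor-like polarizable continuum model of toluene at B3LYP-D3(BJ)/def2-SVP, in electronic energy, lowers the barrier, counted from the reactant at its lowest located minimum, by 2.5 kcal/mol, and going from the gas phase to the SMD (solvation model based on density) continuum model of toluene at B3LYP-D3(BJ)/def2-SVP, in electronic energy, lowers the barrier, counted from the reactant at its lowest located minimum, by 1.8 kcal/mol.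

Where does the step lead? Its two products are the open chain and `O=C=O`. The path ends with a reaction energy in electronic energy between the minima at the two ends of the path at B3LYP-D3(BJ)/def2-SVP in the gas phase that comes to 41.8 kcal/mol. The step closes with a reaction energy in electronic energy between the minima at the two ends of the path at ωB97M-V/def2-TZVP//B3LYP-D3(BJ)/def2-SVP in the gas phase that comes to 48.1 kcal/mol.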